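The 2-chlorophenyl member: `Clc1ccccc1[C:6]1=[CH:3][CH2:9][CH:1]=[CH:7][CH2:10]1>>Clc1ccccc1-[c:6]1[cH:3][cH:9][cH:1][cH:7][cH:10]1.[H][H]`

The fluoro member: `F[C:6]1=[CH:3][CH2:9][CH:1]=[CH:7][CH2:10]1>>F[c:6]1[cH:3][cH:9][cH:1][cH:7][cH:10]1.[H][H]`

Taken from left to right as drawn, each of the two reactions is a loss of dihydrogen from a cyclohexa-1,4-diene to an arene.

Both the 2-chlorophenyl member and the fluoro member start from a six-membered carbon ring with the same named atoms, running C6, C3, C9, C1, C7, C10, and both end in a benzene ring plus one molecule of dihydrogen. On the left-hand side, C3-C6 and C7-C1 are drawn double, and C9 and C10, opposite each other in the ring, each carry two hydrogens, among them H9 on C9 and H10 on C10. The right-hand side has one new bond, H9-H10, in the dihydrogen. Gone from it are H9-C9 and C10-H10. C9-C3, C9-C1, C6-C10 and C10-C7, drawn single on the left-hand side, gain double-bond character in the benzene ring, where C3-C6 and C7-C1 are ring bonds of that same kind. The one group that is changed stands on C6 on both sides: a 2-chlorophenyl group in the 2-chlorophenyl member, a fluorine atom in the fluoro member. C6 itself carries neither H9 nor H10. It is bonded to C10, one of the two carbons whose bond to a hydrogen breaks, and C3 stands between it and C9, the other.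

The reaction energies compared are electronic ones, for the gas phase; reactants and products keep the structures optimised at B3LYP-D3(BJ)/def2-SVP, at whichever level their energy is computed; a reaction energy is, for both members, the difference between the separate, relaxed molecules of the two sides, left-hand side subtracted from right-hand side; which member has the lower, that is the more negative, reaction energy is said only for differences above 1.0 kcal/mol.

At M06-2X/def2-TZVP the 2-chlorophenyl member shows a reaction energy of -0.2 kcal/mol, the fluoro member one of 1.1 kcal/mol: a difference of 1.3 kcal/mol, and the 2-chlorophenyl member lies lower.

The 2-chlorophenyl member's reaction energy at ωB97M-V/def2-TZVP amounts to 1.5 kcal/mol, the fluoro member's to 2.4 kcal/mol: too close to call, the difference being 0.9 kcal/mol.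

On paper, the fluoro member's reaction forwards and the 2-chlorophenyl member's backwards add up to an exchange, whose energy is the fluoro member's reaction energy less the 2-chlorophenyl member's.

Putting ωB97M-V/def2-TZVP in place of M06-2X/def2-TZVP shifts the 2-chlorophenyl member's reaction energy by +1.7 kcal/mol and the fluoro member's by +1.3 kcal/mol; the difference reads +1.3 kcal/mol at M06-2X/def2-TZVP and +0.9 kcal/mol at ωB97M-V/def2-TZVP and so changes by 0.4 kcal/mol.

Within the class (107 counted pairs from 71 reactions), the median shift of a reaction energy is 1.5 kcal/mol in size, the median change of a difference 0.1 kcal/mol; eight in ten differences change by 0.2 kcal/mol or less; ranking is possible at M06-2X/def2-TZVP for 45 pairs: at ωB97M-V/def2-TZVP the ranking comes out the same in 43, opposite in none, too close to call in 2; this pair was itself counted for the class.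

If a further pair from the class is to be judged, the difference at M06-2X/def2-TZVP is kept as the estimate at ωB97M-V/def2-TZVP, with 0.2 kcal/mol either way covering eight cases out of ten; of the 45 ranked pairs the ranking survives in 43; a difference changes by 0.1 kcal/mol in the median, a reaction energy on its own shifts by 1.5 kcal/mol: at least twice as much; agreement between the two settings is counted; the accuracy of either level is a separate matter.

In this pair the difference changes by 0.4 kcal/mol, outside the rule's 0.2 kcal/mol; at M06-2X/def2-TZVP the lower reaction energy belongs to the 2-chlorophenyl member; at ωB97M-V/def2-TZVP the call is too close.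

How often such an estimate holds was counted on some computed cases of the class; for further cases it may hold less often.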